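Which groups sit on the reacting atoms of `C/[N:4]=[C:1](\C1CC1)[CH-:3][N+:2]#[C:8]c1ccc(Cl)cc1>>C[n:4]1[c:1](C2CC2)[cH:3][n:2][c:8]1-c1ccc(Cl)cc1`? A methyl group sits on N4, and a para-chlorophenyl group sits on C8. C1, the neighbour of N4, carries a cyclopropyl ring, a ring of three carbons joined to C1 through one of them. C3, the neighbour of C1, carries a single hydrogen. N2 carries no group of its own.

The step drawn here, read from left to right, is a ring closure of a C-imidoyl nitrile ylide to an imidazole.

How are these atoms linked in the reactant? They form an open chain of five atoms, with N4 at one end and C8 at the other. N4 is joined to C1 by a double bond, and C1 is joined to C3 by a single bond. C3 is joined to N2 by a single bond, and N2 is joined to C8 by a triple bond. C3 bears a formal negative charge and N2 a formal positive charge, and the molecule as a whole is neutral.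

What changes between the two structures? The two ends of the chain meet: C8-N4 forms. The product is an isomer of the reactant, and what is new in it is an imidazole, a ring of five atoms. In that ring, drawn with localised bonds, C3-C1 rises to a double bond and C1-N4 drops to a single bond. C8-N2, triple in the reactant, is a double bond there. N4 now bears three carbon neighbours, C8 bears two nitrogen neighbours, and the formal charges on C3 and N2 are gone.

Barriers from the reactant at its lowest located minimum, in electronic energy, in the gas phase, on geometries optimised at B3LYP-D3(BJ)/def2-SVP.

The barrier of this step: 1.5 kcal/mol at M06-2X/def2-TZVP; 2.9 kcal/mol at ωB97M-V/def2-TZVP; the move, +1.4 kcal/mol.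

Computed alike, 77 steps of its class show a median move of -1.3 kcal/mol; eight of ten of those steps lie between -1.8 kcal/mol and +0.8 kcal/mol: this step lies over the upper end of that span.

The allowance is larger than the size of the class's median move, -1.3 kcal/mol, and carries more weight; the ωB97M-V/def2-TZVP barrier of a next step computed alike is estimated from its M06-2X/def2-TZVP barrier by adding the class's median, and 2.1 kcal/mol is the allowance: eight of ten or more of the counted steps lay inside.

With nothing added this step's barriers at M06-2X/def2-TZVP and at ωB97M-V/def2-TZVP lie 1.4 kcal/mol apart; the sum comes to 0.2 kcal/mol with the median, 2.7 kcal/mol away: outside the allowance; for this one step adding the median widens the miss.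

The 77 steps counted do not include this step.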